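`C/C(N)=C\N[CH:9](C)[OH:4]>>C/C(N)=C\N[C:9](C)=[O:4].[H][H]`

Of the carbon-hydrogen bond at the carbinol carbon, the oxygen-hydrogen bond of the hydroxyl group on that carbon, and the new bond between the two hydrogens, which has come furthest in its change of bond order at the transition state?

As drawn, the reactant `C/C(N)=C\N[CH:9](C)[OH:4]` is a hemiaminal: one carbon holds a methyl group, a hydroxyl group, a hydrogen and the nitrogen of an amino-substituted enamine chain. The products are the acetamide `C/C(N)=C\N[C:9](C)=[O:4]` and dihydrogen `[H][H]`. C9-H9 and O4-H4 break, and H4-H9 forms. In the calculation, at the product end of the path the product molecules lie side by side in one complex.

Bond by bond, the Wiberg order (IAO basis, at B3LYP-D3(BJ)/def2-SVP) at the reactant end of the path, then at the transition state, then at the product end: H4-H9 0.00, 0.27, 0.98; C9-H9 0.93, 0.17, 0.00; O4-H4 0.87, 0.52, 0.01; C9-O4 0.92, 1.15, 1.70. For the three bonds of the question, at the transition state C9-H9, which breaks, has gone through 81% of its change in bond order, the most among the bonds that form or break, and H4-H9, which forms, through 28%, the least. The synchronicity at the transition state is 0.69: it is counted only over the bonds that form or break (H4-H9, C9-H9 and O4-H4), not over those that only change their order, and 1 would mean that all of them have gone through the same share of their change in bond order.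

The IAO charges on the named atoms, at B3LYP-D3(BJ)/def2-SVP, in e, again at the reactant end of the path, the transition state and the product end: H9 0.10, -0.49, -0.04; C9 0.21, 0.47, 0.43; O4 -0.56, -0.54, -0.50; H4 0.33, 0.30, 0.02. H9 is the hydrogen drawn on the carbinol carbon, next to the methyl group and the enamine nitrogen, and at the transition state H9 is more negative than at the reactant end of the path, by 0.59 e, and than at the product end, by 0.45 e. C9 is that carbinol carbon itself, the carbonyl carbon of the amide in the product, and on the way to the transition state C9 has become more positive by 0.26 e: the largest such shift among the named atoms. Reactant end of the path, transition state, product end: in that order, the sum of the Wiberg orders of the changing bonds that end at one atom: H9 (H4-H9 and C9-H9): 0.93, 0.44, 0.98, the transition state's the lowest of the three; C9 (C9-H9 and C9-O4): 1.85, 1.32, 1.70, the transition state's the lowest of the three. Where a labelled atom with two or more changing bonds is more negative at the transition state than at either end of the path, the sum of these bonds' orders is lowest at the transition state, by 0.10 or more against both ends, in 95 of every 100 such atoms in the steps computed for this set as this one was, neither lowest nor highest by that much in 5, and highest in 0; H9 belongs to the 95 with the lowest sum at the transition state.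

For the loss of dihydrogen through the ring of four reacting atoms, H9, C9, O4 and H4, the computed path has a barrier in electronic energy above the minimum at the reactant end of the path at ωB97M-V/def2-TZVP//B3LYP-D3(BJ)/def2-SVP in the gas phase that comes to 68.9 kcal/mol.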